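How high is the barrier of the step drawn here? `[Pd+:4](<-[OH:2][B-:1](O)(O)[c:5]1ccc(F)cc1)([c:3]1c(-c2c3c(n([C@@H](CC)C)c2)ccc(OC)c3)nc2ccccc2n1)<-[P:6](c1ccccc1)(C)C>>[Pd:4]([c:3]1nc2c(nc1-c1c3c(ccc(c3)OC)n(c1)[C@@H](CC)C)cccc2)(<-[OH:2][B:1](O)O)([c:5]1ccc(F)cc1)<-[P:6](C)(c1ccccc1)C` The step is a transmetalation from boron to palladium. A calculated path joins the two structures. Both geometries and energies were produced by OrbMol v2, which is a neural network potential. On the left, Pd4 holds the ring carbon C3 of a quinoxaline, which bears an indolyl group on the neighbouring ring carbon, and the hydroxy oxygen O2. Pd4 carries dimethylphenylphosphine through P6. B1 carries O2, further hydroxy groups and the fluorophenyl ring through C5, and the chain Pd4, O2, B1 links metal and boron. C5 already touches Pd4 at the start, though the drawing shows no bond between the two. The bond Pd4-C5 is completed, and C5-B1 is lost. The charges sit as drawn, plus on Pd4 and minus on B1, and the end drawing carries neither. This is a single step of the cycle, from a complex treated as already formed.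

The forecaster took the start as a cationic metal held in a ring with a borate, already pre-organized, with the aryl carbon needing only to slide from a loose contact into a true bond as boron let go. It pictured the fluorophenyl ring turning toward perpendicular to the coordination plane, its ipso lobe bridging metal and boron in a closed saddle, while boron relaxed from tetrahedral toward planar. It judged that the oxygen would weaken as a donor yet stay on the metal, and that the indolyl group would stay out of plane at a mild steric cost. A good carbon nucleophile facing a strongly electrophilic metal led it to a modest barrier. The collapse of charge separation, and a strong bond from metal to aryl replacing a weak one from boron to aryl, pointed downhill, tempered by the aryl landing opposite the phosphine and by the internal ion pairing of the gas-phase start, and it settled on a clear but not extreme release of energy. It placed the saddle somewhat early to central along the path.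

Energy comes first. Barriers count from the starting minimum, in gas-phase electronic energy. The step demands a climb of 13.3 kcal/mol to the saddle point. The path began from one initial conformer. On the barrier the forecaster gave 11.0 kcal/mol, which is 2.3 kcal/mol too low. The step ends 3.4 kcal/mol above its start, and the saddle leaves 9.9 kcal/mol for the reverse step. For the end minus the start the guess came to -16.0 kcal/mol, 19.4 kcal/mol too low. The potential mimics ωB97M-V in def2-TZVPD.

The forecast picture of the saddle can now be tested on the bonds. Pd4-C5 moves from 2.32 Å in the starting form to 2.16 Å at the top of the barrier and to 2.06 Å in the final form. The guess for the forming bond at the saddle point, 2.25 Å, turned out 0.09 Å too long. In the starting form C5-B1 is 1.66 Å, at the top of the barrier 2.06 Å. On the breaking bond at the transition state the forecaster named 1.85 Å, which is 0.21 Å too short. The angle Pd4-C5-B1 is 85° in the starting form and 76° at the top of the barrier. The boron end follows. In the starting form B1-O2 is 1.55 Å, at the top of the barrier 1.46 Å, in the final form 1.40 Å. The end drawing shows Pd4 holding C5, C3, P6 and O2, with B1 neutral and still attached to O2 and its hydroxy groups. In the starting form Pd4-O2 is 2.14 Å, at the top of the barrier 2.16 Å. Pd4-P6 is 2.24 Å in the starting form, 2.29 Å at the top of the barrier and 2.35 Å in the final form. The last readings concern the arrangement around the metal. At the top of the barrier the four atoms on Pd4 pair off, C5 across from P6 and O2 across from C3. The angle C3-Pd4-O2 reads 171° at the top of the barrier, against 173° in the starting form and 170° in the final form.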